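Student: How close can one get to this transition state from the drawn structures alone, and where does such a reading land against the calculation?

Start with what the forecaster could see. It had the reactant `C/[CH:7]=[CH:4]\[CH2:6][O:5]/[CH:1]=[CH:3]/c1ccoc1`, the product `C[C@H:7]([CH:4]=[CH2:6])[C@H:3](c1ccoc1)[CH:1]=[O:5]`, the list of bonds that change, the boat shape of the ring of six reacting atoms, and the level and medium of the calculation. It saw no energy, no length and no bond order. From the drawings anyone can follow the change. C3-C7 forms and O5-C6 breaks. C1-O5 rises to a double bond, and so does C6-C4. C3-C1 drops to a single bond, and so does C4-C7. C7 carries a methyl group and C3 carries a furyl ring, so both substituents stand on the two carbons that become joined.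

Now the reasoning. The forecaster reasoned that the two substituents on the joining carbons would press on the new bond and keep it long at the transition state. It thought that the furyl ring could spread out the partial charge developing at C3, and it expected this to give back part of that cost. The forecaster mistakenly judged that the boat should bring methyl and furyl closer than the other fold of the same ring would (with this E enol ether and Z alkene, the boat holds them farther apart), so it expected a penalty on top of an ordinary barrier for an aliphatic rearrangement of this kind. For the geometry the forecaster pictured an open six-membered arrangement, with the forming bond expected to be the longer of the two partial bonds. Since the forecaster thought both bonds would be roughly midway in their change, it expected a transition state that is central along the path.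

Let us turn to the geometry that comes out. The new carbon-carbon bond is the place to begin, and the optimised saddle point has C3-C7 measuring 2.55 Å at the transition state, on its way to C3-C7 measuring 1.56 Å at the product end of the path. The blind forecast of 2.25 Å for C3-C7 at the transition state came out 0.30 Å too short. The carbon-oxygen bond starts as O5-C6 measuring 1.42 Å at the reactant end of the path, and at the top of the path we find O5-C6 measuring 2.06 Å at the transition state. On that distance, the forecast of 1.95 Å for O5-C6 came out 0.11 Å too short, which counts as a hit.

Lengths alone do not tell how much bonding is left, and for that you need one convention: bond orders are Wiberg bond orders in the IAO basis and charges are IAO charges, at B3LYP-D3(BJ)/def2-SVP. With it in hand, C3-C7 has covered 23% of the way to its product bond order at the transition state, while O5-C6 has covered 65% of the way to its product bond order. Against the guess that both bonds would be roughly midway, C3-C7 falls short of midway and O5-C6 is past it. The four bonds of the ring that only change their order can be read beside these: the saddle point shows C1-O5 with a bond order of 1.46, C6-C4 with a bond order of 1.44 and C3-C1 with a bond order of 1.43, and the remaining one is C4-C7 with a bond order of 1.51. For the two bonds that form and break, on average the two forming and breaking bonds stand at 44% of their change in bond order. As for where the saddle point lies, the blind forecast that the transition state would be central holds: the saddle point is central.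

The height is left, and it too needs a convention: energies are given in electronic energy at ωB97X-D/def2-TZVP//B3LYP-D3(BJ)/def2-SVP in the gas phase, unless something else is named, and a barrier is counted from the minimum at the reactant end of the path. The two ends of the path are linked by a reaction energy of -13.1 kcal/mol in electronic energy between the minima at the two ends of the path at ωB97X-D/def2-TZVP//B3LYP-D3(BJ)/def2-SVP in the gas phase. Between them the calculation finds a 36.1 kcal/mol barrier in electronic energy above the minimum at the reactant end of the path at ωB97X-D/def2-TZVP//B3LYP-D3(BJ)/def2-SVP in the gas phase. The blind forecast of 31.0 kcal/mol for the barrier in electronic energy above the minimum at the reactant end of the path at ωB97X-D/def2-TZVP//B3LYP-D3(BJ)/def2-SVP in the gas phase came out 5.1 kcal/mol too low.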